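As drawn, one partner is a primary enamine and the other is the hydrazone of formaldehyde, and the groups on and next to their reacting atoms can be read directly from the reaction: `C[C:3](=[C:9](C)C)[NH2:7].N[N:5]=[CH2:8]>>[H]/[N:7]=[C:3](\C)[C:9](C)(C)[CH2:8][NH:5]N`. This step is classed by the bonds that change in it: a carbon-carbon bond forms, a hydrogen-nitrogen bond forms, a hydrogen-nitrogen bond breaks, a carbon-nitrogen single bond becomes a double bond, a carbon-carbon double bond becomes a single bond and a carbon-nitrogen double bond becomes a single bond; the other members are steps that start from two molecules, taken from a public data set and computed anew, that share this pattern. In the steps of one class the same bonds change and the same ones share an atom; the members have at most 10 non-hydrogen atoms. The enamine has its double bond between C3 and C9. C3 bears a methyl group and the amino nitrogen N7, while C9 bears two methyl groups and no hydrogen. N7 carries H7 and one further hydrogen. In the hydrazone, C8 is a methylene end doubly bonded to N5, and N5 bears an amino group. C9-C8 forms, joining the two carbon skeletons. N7-H7 breaks and H7-N5 forms: H7 passes from the enamine nitrogen to the hydrazone nitrogen. C3-C9 drops to a single bond, C3-N7 rises to a double bond, and C8-N5 drops to a single bond. At the saddle point the reacting atoms H7, N7, C3, C9, C8 and N5 form a ring of six atoms. In the product, C9 is a quaternary carbon bonded to two methyl groups, C3 and C8; C3 is an imine carbon; N7 bears one hydrogen; and N5, now bearing the former H7, belongs to a hydrazine unit. Counted from the separated molecules: electronic energies, gas phase, geometries from B3LYP-D3(BJ)/def2-SVP throughout. This step's barrier is 25.4 kcal/mol at B3LYP/def2-SVP and 17.7 kcal/mol at B3LYP-D3(BJ)/def2-SVP: it moves by -7.7 kcal/mol. Its class, 34 steps computed alike, has a median of -7.0 kcal/mol for that change, with eight of ten from -7.8 kcal/mol to -5.3 kcal/mol: this step lies inside that span. What carries over to a next step computed alike is the barrier at B3LYP/def2-SVP plus the class's median, with an allowance of 1.7 kcal/mol, as an estimate of the barrier at B3LYP-D3(BJ)/def2-SVP: eight of ten or more of the counted steps lay inside. This step's own barriers, 25.4 kcal/mol at B3LYP/def2-SVP and 17.7 kcal/mol at B3LYP-D3(BJ)/def2-SVP, differ by 7.7 kcal/mol; with the median added the sum reads 18.4 kcal/mol and misses by 0.7 kcal/mol: within the allowance. The 34 steps counted include this step.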